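`Cl/[CH:9]=[CH:6]/[CH:4]=[CH2:8].O=C1NC(=O)[CH:7]=[CH:1]1`

Chlorine sits on C9, at one end of the diene, and C8 at the other end is a bare methylene end. In the dienophile, C1 and C7 lie in a five-membered imide ring, and each of them carries a carbonyl group. The drawn step is `Cl/[CH:9]=[CH:6]/[CH:4]=[CH2:8].O=C1NC(=O)[CH:7]=[CH:1]1>>O=C1NC(=O)[C@@H:7]2[C@H:9](Cl)[CH:6]=[CH:4][CH2:8][C@H:1]12`.

The step drawn here, read from left to right, is a Diels-Alder reaction.

Which bonds change? Two bonds form: C8-C1 and C9-C7. C4-C6 rises to a double bond. C8-C4, C6-C9 and C1-C7 each drop to a single bond. At the transition state the reacting atoms form a ring of six atoms, in the endo arrangement.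

What might one foresee from these structures? The forecaster reasoned that the two carbonyl groups would lower the empty orbital of the dienophile and make it a good acceptor. The forecaster expected the chlorine on C9 to perturb the diene slightly and to raise the barrier a little. For the overall energy, the forecaster reasoned that trading two pi bonds for two sigma bonds should decide the outcome. It thought the loss of conjugation in the diene would temper this only modestly.

How high is the barrier? What follows is electronic energy at ωB97M-V/def2-TZVP on geometries from B3LYP-D3(BJ)/def2-SVP in the gas phase, with each barrier counted from the separated molecules, wherever nothing else is named. The calculation gives a 13.6 kcal/mol barrier above the separated molecules, in electronic energy at ωB97M-V/def2-TZVP//B3LYP-D3(BJ)/def2-SVP in the gas phase. The blind forecast of 19.0 kcal/mol for the barrier in electronic energy above the separated molecules at ωB97M-V/def2-TZVP//B3LYP-D3(BJ)/def2-SVP in the gas phase was 5.4 kcal/mol too high.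

What happens to that barrier in other kinds of energy? The first correction brings a 15.4 kcal/mol barrier above the separated molecules, in electronic energy with zero-point energy at ωB97M-V/def2-TZVP//B3LYP-D3(BJ)/def2-SVP in the gas phase. The enthalpy of activation is the difference in enthalpy between the saddle point and the starting molecules: electronic energy plus zero-point and thermal energy, plus the pressure-volume term. For this step, the enthalpy appears as a 14.5 kcal/mol barrier above the separated molecules, in enthalpy at ωB97M-V/def2-TZVP//B3LYP-D3(BJ)/def2-SVP in the gas phase. The next step along this line brings a 28.6 kcal/mol barrier above the separated molecules, in free energy (harmonic, 1 atm) at ωB97M-V/def2-TZVP//B3LYP-D3(BJ)/def2-SVP in the gas phase. Another treatment of the low modes brings a 29.0 kcal/mol barrier above the separated molecules, in free energy (low modes after Grimme, 1 atm) at ωB97M-V/def2-TZVP//B3LYP-D3(BJ)/def2-SVP in the gas phase. The change of standard state brings a 26.7 kcal/mol barrier above the separated molecules, in free energy (harmonic, 1 M) at ωB97M-V/def2-TZVP//B3LYP-D3(BJ)/def2-SVP in the gas phase and a 27.1 kcal/mol barrier above the separated molecules, in free energy (low modes after Grimme, 1 M) at ωB97M-V/def2-TZVP//B3LYP-D3(BJ)/def2-SVP in the gas phase.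

What does the choice of functional do, with the geometries left alone? With the saddle point and the minima on both sides kept as optimised at B3LYP-D3(BJ)/def2-SVP, the barrier in electronic energy above the separated molecules in the gas phase comes to 6.6 kcal/mol at B3LYP-D3(BJ)/def2-SVP, 12.7 kcal/mol at M06-2X/def2-TZVP, 8.3 kcal/mol at PBE0-D3(BJ)/def2-TZVP, 11.3 kcal/mol at ωB97X-D/def2-SVP and 13.6 kcal/mol at ωB97M-V/def2-TZVP. Taking the other levels in turn, in electronic energy in the gas phase, the change from B3LYP-D3(BJ)/def2-SVP to PBE0-D3(BJ)/def2-TZVP//B3LYP-D3(BJ)/def2-SVP raises the barrier, counted from the separated molecules, by 1.7 kcal/mol. Next, in electronic energy in the gas phase, the change from B3LYP-D3(BJ)/def2-SVP to ωB97X-D/def2-SVP//B3LYP-D3(BJ)/def2-SVP raises the barrier, counted from the separated molecules, by 4.7 kcal/mol. Finally, in electronic energy in the gas phase, the change from B3LYP-D3(BJ)/def2-SVP to M06-2X/def2-TZVP//B3LYP-D3(BJ)/def2-SVP raises the barrier, counted from the separated molecules, by 6.1 kcal/mol.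

And a continuum around the molecules? Four such media remain to be tried. For the first, going from the gas phase to a conductor-like polarizable continuum model of acetonitrile at B3LYP-D3(BJ)/def2-SVP, in electronic energy, lowers the barrier, counted from the separated molecules, by 1.1 kcal/mol. For the second, going from the gas phase to the SMD (solvation model based on density) continuum model of acetonitrile at B3LYP-D3(BJ)/def2-SVP, in electronic energy, moves the barrier, counted from the separated molecules, by 0.7 kcal/mol: the two values count as about the same. For the third, going from the gas phase to a conductor-like polarizable continuum model of toluene at B3LYP-D3(BJ)/def2-SVP, in electronic energy, moves the barrier, counted from the separated molecules, by 0.5 kcal/mol: the two values count as about the same. For the fourth, going from the gas phase to the SMD (solvation model based on density) continuum model of toluene at B3LYP-D3(BJ)/def2-SVP, in electronic energy, moves the barrier, counted from the separated molecules, by 0.4 kcal/mol: the two values count as about the same.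

Where does the step lead? The path ends with a reaction energy of -43.9 kcal/mol between the minima at the two ends of the path, in electronic energy at ωB97M-V/def2-TZVP//B3LYP-D3(BJ)/def2-SVP in the gas phase. The geometry's own level gives a reaction energy of -40.5 kcal/mol between the minima at the two ends of the path, in electronic energy at B3LYP-D3(BJ)/def2-SVP in the gas phase. The two sides also differ by a reaction energy of -45.5 kcal/mol between the separate, relaxed molecules of the two sides, in electronic energy at ωB97M-V/def2-TZVP//B3LYP-D3(BJ)/def2-SVP in the gas phase. The blind forecast of -38.0 kcal/mol for the reaction energy in electronic energy between the separate, relaxed molecules of the two sides at ωB97M-V/def2-TZVP//B3LYP-D3(BJ)/def2-SVP in the gas phase was 7.5 kcal/mol too high.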